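`[CH:1]#[N+:7][CH2-:8].C/[CH:5]=[CH:2]\C(F)(F)F`

In the three-atom partner, C1 carries one hydrogen and is joined by a triple bond to N7. N7 is drawn with a plus sign and bears no hydrogen. Its other neighbour, C8, is a methylene end drawn with a minus sign, so the partner offers two carbon termini, C1 and C8, with N7 between them. In the alkene, C5 carries a methyl group and one hydrogen, C2 carries a trifluoromethyl group and one hydrogen, and the double bond C5-C2 joins the two, with both groups drawn on the same side. The reaction as drawn is `[CH:1]#[N+:7][CH2-:8].C/[CH:5]=[CH:2]\C(F)(F)F>>C[C@H:5]1[CH:1]=[N:7][CH2:8][C@H:2]1C(F)(F)F`. As drawn, from left to right, this step is a 1,3-dipolar cycloaddition of a nitrile ylide to an alkene. The drawing pairs C1 with C5, the carbon bearing the methyl group, and C8 with C2, the carbon bearing the trifluoromethyl group. Two bonds form, C1-C5 and C8-C2, and C5-C2 drops to a single bond. The product as drawn holds a five-membered ring with one nitrogen atom and four carbon atoms. Around that ring run C1, N7, C8, C2 and C5; C1 keeps its hydrogen and is doubly bonded to N7, and the methyl and trifluoromethyl groups are attached to neighbouring ring carbons. Open from the structures alone are the energy along this path and the position of its transition state.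

Unless something else is named, an energy here is an electronic energy at B3LYP-D3(BJ)/def2-SVP in the gas phase and a barrier is counted from the complex of the two partners. By bond order is meant the Wiberg bond order in the IAO basis, by charge the IAO charge. The pairs of atoms to look at are C1 with C5 and C8 with C2. Once 4% of the stretch of the path in which the bonds change lies behind, the electronic energy at B3LYP-D3(BJ)/def2-SVP in the gas phase has come to 3.0 kcal/mol above the complex of the two partners; C1-C5 measures 2.69 Å (bond order 0.08), C8-C2 measures 2.83 Å (0.06). Where does the transition state lie? The transition state is reached at 32% of the stretch of the path in which the bonds change. How high is it? The calculation gives a 6.2 kcal/mol barrier at B3LYP-D3(BJ)/def2-SVP in the gas phase, in electronic energy, above the complex of the two partners. A second evaluation comes to an 8.2 kcal/mol barrier at ωB97M-V/def2-TZVP//B3LYP-D3(BJ)/def2-SVP in the gas phase, in electronic energy, above the complex of the two partners. Is this transition state early or late? Early or late is judged here by the bond orders: on average the two forming bonds have come 23% of their way at the transition state (early under 40%, late over 60%), which makes it early; the place on the way, in per cent of the stretch, is a second measure. The path has a single stage. The bonds to look at next are C1-C5 and C8-C2. Once 50% of the stretch of the path in which the bonds change lies behind, the electronic energy at B3LYP-D3(BJ)/def2-SVP in the gas phase has come to 1.1 kcal/mol above the complex of the two partners; C1-C5 measures 2.12 Å (bond order 0.52), C8-C2 measures 2.37 Å (0.44). The path goes on beyond the point at 50% of that stretch: the energy there is still 67.6 kcal/mol above the minimum at the product end of the path. The whole step carries a reaction energy of -66.5 kcal/mol at B3LYP-D3(BJ)/def2-SVP in the gas phase, in electronic energy, between the minima at the two ends of the path.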